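`COC(=O)C[C:5](=O)[O:8]/[CH:2]=[CH:7]\[C:6](C)=[O:3]>>COC(=O)C[C:5](=O)[O:3]/[C:6](C)=[CH:7]\[CH:2]=[O:8]`

`CC(=O)c1ccc([C:5](=O)[O:8]/[CH:2]=[CH:7]\[C:6](C)=[O:3])cc1>>CC(=O)c1ccc([C:5](=O)[O:3]/[C:6](C)=[CH:7]\[CH:2]=[O:8])cc1`

Read from left to right, both reactions drawn here are of one class: each is a 1,5-shift of an acyl group between the two oxygens of an enol ester of a 1,3-dicarbonyl compound.

Same in both reactions: the five-atom chain O8, C2, C7, C6, O3, with one hydrogen on C2, one on C7 and a methyl group on C6. In each reactant, O8 is the ester oxygen, singly bonded to C5 and to C2. C7-C2 is the enol double bond, C6 is a ketone carbon, and O3 is its carbonyl oxygen. C5 is the acyl carbon, and its own carbonyl oxygen carries no label.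

Bond changes, told once for both: O3-C5 forms and O8-C5 breaks. In the chain, C2-O8 rises to a double bond, C7-C2 drops to a single bond, C6-C7 rises to a double bond, and O3-C6 drops to a single bond.

Only the group on C5 differs. In the (methoxycarbonyl)methyl member it is a methylene joined to C5, and that methylene carries a methyl ester. In the 4-acetylphenyl member it is a benzene ring joined to C5 through one ring carbon, with an acetyl group para to that carbon. The changed group therefore sits directly on a reacting atom: the forming bond and the breaking bond both end at C5. The methyl ester and the acetyl group lie beyond the attached atom, outside the reacting atoms.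

Each product is again an enol ester, now bonded through O3. C6 keeps its methyl group and has the double bond to C7, while C2 and O8 make up an aldehyde.

For either member a barrier is the height above the reactant at its lowest located minimum; one set of geometries, from B3LYP-D3(BJ)/def2-SVP, serves both levels; the barriers are given in electronic energy, in the gas phase; which barrier is the lower is said only for gaps over 1.0 kcal/mol.

The barriers at B3LYP-D3(BJ)/def2-SVP are 14.9 kcal/mol for the (methoxycarbonyl)methyl member and 18.9 kcal/mol for the 4-acetylphenyl member: the two lie 4.0 kcal/mol apart, and the (methoxycarbonyl)methyl member has the lower barrier.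

The (methoxycarbonyl)methyl member comes to a barrier of 17.4 kcal/mol at ωB97M-V/def2-TZVP, the 4-acetylphenyl member to one of 20.0 kcal/mol: the two lie 2.6 kcal/mol apart, and the (methoxycarbonyl)methyl member has the lower barrier.

Set against B3LYP-D3(BJ)/def2-SVP, ωB97M-V/def2-TZVP moves the (methoxycarbonyl)methyl member's barrier by +2.5 kcal/mol and the 4-acetylphenyl member's by +1.1 kcal/mol; with its sign, as the 4-acetylphenyl member's barrier less the (methoxycarbonyl)methyl member's, the gap reads +4.0 kcal/mol and then +2.6 kcal/mol: a move of 1.4 kcal/mol.

For the 311 pairs counted in this class, which 235 reactions make up, the sizes of the moves have these medians: 1.9 kcal/mol for a barrier, 0.4 kcal/mol for a gap; for eight of ten gaps the move is 0.8 kcal/mol or less; counted over the 175 pairs whose gap is called at B3LYP-D3(BJ)/def2-SVP: the same order at ωB97M-V/def2-TZVP in 146, the other order in none, too close to call in 29; this pair is among those counted.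

Should a further pair of this class come up, the gap at B3LYP-D3(BJ)/def2-SVP stands for the gap at ωB97M-V/def2-TZVP, give or take 0.8 kcal/mol in eight cases of ten; a barrier by itself moves by 1.9 kcal/mol in the median, at least twice as far as a gap (0.4 kcal/mol); the 0.8 kcal/mol comes from the spread of the gaps' moves and says nothing of the error of either level.

With 1.4 kcal/mol, the move of this pair's gap lies beyond the allowance of 0.8 kcal/mol; the pair's order holds: the (methoxycarbonyl)methyl member has the lower barrier at B3LYP-D3(BJ)/def2-SVP and at ωB97M-V/def2-TZVP.

How often such an estimate holds was counted on some computed cases of the class; for further cases it may hold less often.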